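The bonds that have to be made and broken are named by the labels in `C[C:9](=[CH2:1])[C:7](C)=[O:6].C1C[CH:5]=[CH:8]O1>>C[C:9]1=[C:7](C)[O:6][C@H:5]2CCO[C@H:8]2[CH2:1]1`. The step drawn here, read from left to right, is a hetero-Diels-Alder reaction of a heterodiene with an alkene. Two bonds form, C1-C8 and O6-C5, and no bond breaks outright. Each of C1-C9, C7-O6 and C8-C5 drops to a single bond, and C9-C7 rises to a double bond.

The heterodiene is `[CH2:1]=[C:9](C)[C:7](C)=[O:6]`, a ketone in which the four reacting atoms C1, C9, C7 and O6 run in a chain. C1 is a methylene end, doubly bonded to C9. C9 carries a methyl group and is singly bonded to C7, which carries a second methyl group and is doubly bonded to O6. The alkene is `[CH:5]1=[CH:8]OCC1`, a five-membered ring of one oxygen and four carbons, with the double bond between C5 and C8 inside the ring. C8 is bonded directly to the ring oxygen and C5 to a ring methylene group, and each of the two carries one hydrogen. The methylene end C1 thus joins the carbon next to the ring oxygen, and O6 joins the carbon next to the ring methylene group. At the saddle point the reacting atoms form a ring of six atoms, and the transition state is exo.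

The product is `C[C:9]1=[C:7](C)[O:6][C@H:5]2CCO[C@H:8]2[CH2:1]1`. Its new six-membered ring, of O6, C5, C8, C1, C9 and C7, shares the C8-C5 bond with the five-membered ring. C5 now bears O6, C8 now bears C1, and both are drawn as stereocentres. The ring double bond stands between C9 and C7, each with its methyl group.

Both barriers are electronic energies in the gas phase, counted from the separated molecules, on geometries from B3LYP-D3(BJ)/def2-SVP. Between B3LYP/def2-SVP and B3LYP-D3(BJ)/def2-SVP this step's barrier moves by -7.4 kcal/mol: from 28.8 kcal/mol to 21.4 kcal/mol. For that change the class's median is -7.4 kcal/mol over 153 steps computed alike; eight of ten lie between -8.5 kcal/mol and -6.5 kcal/mol; this step lies inside that span. The barrier at B3LYP/def2-SVP with the class's median added came within 1.1 kcal/mol of the barrier at B3LYP-D3(BJ)/def2-SVP in eight of ten or more of these steps: allow for as much on a next step of the class. On this step itself 28.8 kcal/mol with the median added gives 21.4 kcal/mol, 0.0 kcal/mol from the 21.4 kcal/mol at B3LYP-D3(BJ)/def2-SVP: within that allowance.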